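`C1CC1[S-:7].C[S:5][S:4]C1CCCC1`

Let us start at the board with what the drawing gives us. One partner is a three-membered carbon ring with a negatively charged sulfur on it. The other has two sulfurs bonded to each other, with a methyl group at one end and a five-membered carbon ring at the other. The charged sulfur is S7. S5 carries the methyl group, and S4 carries the ring.

Here is the step as drawn: `C1CC1[S-:7].C[S:5][S:4]C1CCCC1>>C[S:5][S:7]C1CC1.C1CCC([S-:4])C1`. We read off the labels that S7-S5 forms and S5-S4 breaks.

The step drawn here, read from left to right, is a thiol-disulfide exchange, in which a thiolate attacks one sulfur of a disulfide and the other sulfur leaves as a thiolate. This calculation treats one thiolate anion and one disulfide in a continuum model of the solvent, with no explicit solvent molecule and with no thiol or added base.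

Now we put our questions on the board. How high is the barrier of this one saddle point? What happens to that number when we change the kind of energy? From which point do we count? And where does the step lead?

We need a convention for the first number: unless something else is named, barriers are counted from the separated molecules and given in electronic energy, in a conductor-like polarizable continuum model of water, at ωB97M-V/def2-TZVP//B3LYP-D3(BJ)/ma-def2-SVP (with p functions on hydrogen); the geometries were optimised in that medium too. For our saddle point, the calculation finds a barrier that comes to 10.2 kcal/mol in electronic energy above the separated molecules at ωB97M-V/def2-TZVP//B3LYP-D3(BJ)/ma-def2-SVP (with p functions on hydrogen) in a conductor-like polarizable continuum model of water.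

Let us keep the saddle point and the separated molecules, and walk through the kinds of energy. With the zero-point term included, we write down a barrier that comes to 10.5 kcal/mol in electronic energy with zero-point energy above the separated molecules at ωB97M-V/def2-TZVP//B3LYP-D3(BJ)/ma-def2-SVP (with p functions on hydrogen) in a conductor-like polarizable continuum model of water. Enthalpy comes next, with a barrier that comes to 10.7 kcal/mol in enthalpy above the separated molecules at ωB97M-V/def2-TZVP//B3LYP-D3(BJ)/ma-def2-SVP (with p functions on hydrogen) in a conductor-like polarizable continuum model of water. The harmonic treatment of free energy brings a barrier that comes to 22.0 kcal/mol in free energy (harmonic, 1 atm) above the separated molecules at ωB97M-V/def2-TZVP//B3LYP-D3(BJ)/ma-def2-SVP (with p functions on hydrogen) in a conductor-like polarizable continuum model of water.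

The soft vibrations get a treatment of their own. The treatment of low modes after Grimme places the entropy of each vibration between that of a harmonic oscillator and that of a free rotor, closer to the rotor the softer the vibration, while zero-point energy and enthalpy stay harmonic. This treatment gives us a barrier that comes to 23.2 kcal/mol in free energy (low modes after Grimme, 1 atm) above the separated molecules at ωB97M-V/def2-TZVP//B3LYP-D3(BJ)/ma-def2-SVP (with p functions on hydrogen) in a conductor-like polarizable continuum model of water.

The standard state is the next thing to change. In the harmonic treatment we note a barrier that comes to 20.1 kcal/mol in free energy (harmonic, 1 M) above the separated molecules at ωB97M-V/def2-TZVP//B3LYP-D3(BJ)/ma-def2-SVP (with p functions on hydrogen) in a conductor-like polarizable continuum model of water. With the low modes after Grimme, the entry is a barrier that comes to 21.4 kcal/mol in free energy (low modes after Grimme, 1 M) above the separated molecules at ωB97M-V/def2-TZVP//B3LYP-D3(BJ)/ma-def2-SVP (with p functions on hydrogen) in a conductor-like polarizable continuum model of water.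

So far, every count has begun at the separated molecules. But the two partners also form a complex, and that minimum at the reactant end of the path is a starting point of its own. Counting from there, we have a barrier that comes to 15.1 kcal/mol in electronic energy above the complex of the two partners at ωB97M-V/def2-TZVP//B3LYP-D3(BJ)/ma-def2-SVP (with p functions on hydrogen) in a conductor-like polarizable continuum model of water. Beside it we write a barrier that comes to 15.4 kcal/mol in free energy (low modes after Grimme, 1 atm) above the complex of the two partners at ωB97M-V/def2-TZVP//B3LYP-D3(BJ)/ma-def2-SVP (with p functions on hydrogen) in a conductor-like polarizable continuum model of water.

How far apart do the two zeros lie? Counted from the complex of the two partners the barrier in electronic energy at B3LYP-D3(BJ)/ma-def2-SVP (with p functions on hydrogen) in a conductor-like polarizable continuum model of water is 5.5 kcal/mol higher than counted from the separated molecules. Keep basis-set superposition in mind: with a double-zeta basis, partners that sit close use each other's basis functions, so the complex and the saddle point both come out a few kcal/mol too low relative to the separated molecules.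

Where does the step lead? The step has a reaction energy that comes to 1.7 kcal/mol in electronic energy between the minima at the two ends of the path at ωB97M-V/def2-TZVP//B3LYP-D3(BJ)/ma-def2-SVP (with p functions on hydrogen) in a conductor-like polarizable continuum model of water. The geometry calculation has a reaction energy that comes to 2.8 kcal/mol in electronic energy between the minima at the two ends of the path at B3LYP-D3(BJ)/ma-def2-SVP (with p functions on hydrogen) in a conductor-like polarizable continuum model of water.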